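The reaction under discussion is drawn as `COC/[CH:7]=[S+:6]/[O-:5].C[C:9]#[C:2]Br>>COC[C@@H:7]1[S:6][O:5][C:2](Br)=[C:9]1C`. On the left, C7 bears a methoxymethyl group and one hydrogen and is double-bonded to S6, and S6 carries O5, with a formal positive charge on sulfur and a formal negative charge on oxygen. In the second molecule, C2 bears the bromine, C9 bears the methyl group, and a triple bond joins the two carbons.

The step drawn here, read from left to right, is a 1,3-dipolar cycloaddition of a sulfine (a thiocarbonyl oxide) to an alkyne.

Two bonds form, C7-C9 and O5-C2. On the right, C7-S6 drops to a single bond and C9-C2 is drawn as a double bond. The ring drawn there holds five atoms: C7, S6, O5, C2 and C9.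

How high should the climb to this ring be? From the structures one would expect the sulfine to be a fairly reactive partner, while the alkyne should be stiffer and less polarizable than an alkene. The forecaster reasoned that the bromine and the methyl group give only modest activation. And how much energy should the step release? One would expect a strongly favourable balance, with two strong new bonds replacing two pi bonds. The forecaster reasoned that the weak sulfur-oxygen single bond of the product should offset some of this, and that the new ring and the stabilisation lost by the sulfine should cost something as well.

The level is ωB97M-V/def2-TZVP//B3LYP-D3(BJ)/def2-SVP in the gas phase and the energies are given in electronic energy, unless something else is named; a barrier is counted from the separated molecules. The calculation finds a barrier in electronic energy above the separated molecules at ωB97M-V/def2-TZVP//B3LYP-D3(BJ)/def2-SVP in the gas phase that comes to 25.7 kcal/mol. The blind forecast of 19.0 kcal/mol for the barrier in electronic energy above the separated molecules at ωB97M-V/def2-TZVP//B3LYP-D3(BJ)/def2-SVP in the gas phase came out 6.7 kcal/mol too low.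

The starting point of the count is a choice of its own. A second zero yields a barrier in electronic energy above the complex of the two partners at ωB97M-V/def2-TZVP//B3LYP-D3(BJ)/def2-SVP in the gas phase that comes to 30.8 kcal/mol. The same question can be put to the level that supplied the geometries. There, counted from the complex of the two partners the barrier in electronic energy at B3LYP-D3(BJ)/def2-SVP in the gas phase is 7.8 kcal/mol higher than counted from the separated molecules. The depth of the complex is no sharp number here: in a double-zeta basis close partners borrow each other's basis functions, and that lowers both the complex and the transition state by a few kcal/mol against the separated molecules.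

The next variable is the level of theory itself. Side by side, keeping the structures of the saddle point and of the minima on both sides as B3LYP-D3(BJ)/def2-SVP gave them, the barrier in electronic energy above the separated molecules in the gas phase is 14.2 kcal/mol at B3LYP-D3(BJ)/def2-SVP, 14.7 kcal/mol at B3LYP-D3(BJ)/6-31G(d), 14.5 kcal/mol at PBE0-D3(BJ)/def2-SVP, 28.4 kcal/mol at ωB97X-D/def2-TZVP and 25.7 kcal/mol at ωB97M-V/def2-TZVP. Each shift can also be read on its own. Taking the basis set first, going from B3LYP-D3(BJ)/def2-SVP to B3LYP-D3(BJ)/6-31G(d)//B3LYP-D3(BJ)/def2-SVP, in electronic energy in the gas phase, moves the barrier, counted from the separated molecules, by 0.5 kcal/mol, which counts as about the same. With a change of functional, going from B3LYP-D3(BJ)/def2-SVP to PBE0-D3(BJ)/def2-SVP//B3LYP-D3(BJ)/def2-SVP, in electronic energy in the gas phase, moves the barrier, counted from the separated molecules, by 0.4 kcal/mol, which counts as about the same. The last comparison concerns a change of both functional and basis set: going from B3LYP-D3(BJ)/def2-SVP to ωB97X-D/def2-TZVP//B3LYP-D3(BJ)/def2-SVP, in electronic energy in the gas phase, raises the barrier, counted from the separated molecules, by 14.2 kcal/mol.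

What remains is where the step leads. The step has a reaction energy in electronic energy between the separate, relaxed molecules of the two sides at ωB97M-V/def2-TZVP//B3LYP-D3(BJ)/def2-SVP in the gas phase that comes to -56.2 kcal/mol. The blind forecast of -38.0 kcal/mol for the reaction energy in electronic energy between the separate, relaxed molecules of the two sides at ωB97M-V/def2-TZVP//B3LYP-D3(BJ)/def2-SVP in the gas phase came out 18.2 kcal/mol too high. The path has a reaction energy in electronic energy between the minima at the two ends of the path at ωB97M-V/def2-TZVP//B3LYP-D3(BJ)/def2-SVP in the gas phase that comes to -50.2 kcal/mol. The same path shows a reaction energy in electronic energy between the minima at the two ends of the path at B3LYP-D3(BJ)/def2-SVP in the gas phase that comes to -60.2 kcal/mol.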